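What stands on the reacting atoms as drawn? In the azide `CS(=O)(=O)[N:2]=[N+:4]=[N-:1]` a sulfonyl group carrying a methyl group sits on N2. The nitrogen chain runs on through N4 to N1, and N1 is the bare end of that chain. In the alkyne `c1cc([C:9]#[CH:6])co1` the furan ring is joined to C9 through a ring carbon that is not next to the ring oxygen. C6 carries only a hydrogen.

Which bonds can form? Each end of the nitrogen chain has to join one carbon of the triple bond, and that allows two pairings. One is drawn as `CS(=O)(=O)[N:2]=[N+:4]=[N-:1].c1cc([C:9]#[CH:6])co1>>CS(=O)(=O)[n:2]1[n:4][n:1][cH:6][c:9]1-c1ccoc1`. Here N2-C9 and N1-C6 form, and the path goes by the name substituted carbon at substituted nitrogen. Its product `CS(=O)(=O)n1nncc1-c1ccoc1` has the furan ring on the carbon bonded to the sulfonyl-bearing nitrogen. The other pairing is drawn as `CS(=O)(=O)[N:2]=[N+:4]=[N-:1].c1cc([C:9]#[CH:6])co1>>CS(=O)(=O)[n:2]1[n:4][n:1][c:9](-c2ccoc2)[cH:6]1`. Here N2-C6 and N1-C9 form, and the path goes by the name substituted carbon at terminal nitrogen. Its product `CS(=O)(=O)[n:2]1[cH:6][c:9](-c2ccoc2)[n:1][n:4]1` has the furan ring on the carbon bonded to N1. Each product holds a ring of five atoms, three nitrogens and two carbons.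

Which pairing should have the lower barrier? The forecaster reasoned that the sulfonyl group would lower the empty orbitals of the azide and that the furan ring would raise the filled orbitals of the alkyne. The forecaster reasoned that the filled orbital should have its larger coefficient on C6 and, mistakenly, that the empty orbital should have its larger one on N2, though in an azide it lies on the terminal nitrogen, N1. From that mistaken premise the forecaster judged that C6 should pair with N2 and that C9 would be left for N1. The forecaster thought that C6 would be the nucleophilic end of the alkyne and, again mistakenly, that N2 would be the most electron-deficient nitrogen, though the substituted nitrogen is the nucleophilic end of an azide. The forecaster argued that the furan ring would sit too close to the sulfonyl group if C9 met N2. The forecaster expected that the substituted carbon at terminal nitrogen path would have the lower barrier.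

Unless the sentence names something else, read every energy as electronic energy at ωB97M-V/def2-TZVP on geometries from B3LYP-D3(BJ)/def2-SVP in the gas phase and every barrier as measured from the separated molecules. On the two barriers, the blind forecast that the substituted carbon at terminal nitrogen path would have the lower barrier does not hold: the barrier in electronic energy above the separated molecules at ωB97M-V/def2-TZVP//B3LYP-D3(BJ)/def2-SVP in the gas phase on the substituted carbon at substituted nitrogen path, 20.8 kcal/mol, and that on the substituted carbon at terminal nitrogen path, 19.9 kcal/mol, are about the same. Set side by side, the barrier in electronic energy above the separated molecules at ωB97M-V/def2-TZVP//B3LYP-D3(BJ)/def2-SVP in the gas phase of the substituted carbon at terminal nitrogen path and that of the substituted carbon at substituted nitrogen path lie 0.9 kcal/mol apart, which counts as about the same. The substituted carbon at terminal nitrogen path and the substituted carbon at substituted nitrogen path lie too close to name a winner.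

How do the two products compare? The reaction energy in electronic energy between the separate, relaxed molecules of the two sides at ωB97M-V/def2-TZVP//B3LYP-D3(BJ)/def2-SVP in the gas phase on the substituted carbon at terminal nitrogen path, -66.4 kcal/mol, is lower than that on the substituted carbon at substituted nitrogen path, -64.0 kcal/mol.

For the transition states, by bond order is meant the Wiberg bond order in the IAO basis, by charge the IAO charge, at B3LYP-D3(BJ)/def2-SVP. How far has each path come at its transition state? The transition state is early in both paths. The two paths are about the same in the mean share of their change in bond order that the two forming bonds have made and the charge on N1, all at the transition state.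

What differs is the balance between the two forming bonds. The synchronicity at the transition state of the substituted carbon at substituted nitrogen path, 0.77, is smaller than that at the transition state of the substituted carbon at terminal nitrogen path, 0.99. In the pairing of N2 with C6, N2-C6 and N1-C9 are about equally far along at the transition state of the substituted carbon at terminal nitrogen path.

And the charges on the atoms that meet? At the sulfonyl-bearing nitrogen, the charge on N2 at the transition state of the substituted carbon at terminal nitrogen path, -0.45 e, is more positive than that at the transition state of the substituted carbon at substituted nitrogen path, -0.48 e. The alkyne carbons come next. One path shows C9 with a charge of 0.02 e at the transition state of the substituted carbon at substituted nitrogen path and C6 with a charge of -0.20 e. The other path shows C6 with a charge of -0.18 e at the transition state of the substituted carbon at terminal nitrogen path and C9 with a charge of -0.04 e.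

The barriers can also be read at the level of the geometries: the barrier in electronic energy above the separated molecules at B3LYP-D3(BJ)/def2-SVP in the gas phase on the substituted carbon at substituted nitrogen path, 13.0 kcal/mol, and that on the substituted carbon at terminal nitrogen path, 13.7 kcal/mol, are about the same.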